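Student: I was given this reaction, `CN(C)C(=O)c1ccc[c:6](-[c:2]2[n:9][o:7][c:4](=O)[o:5]2)c1>>CN(C)C(=O)c1ccc[c:6]([N:9]=[C:2]=[O:5])c1.O=[C:4]=[O:7]`. How do I follow it from the left side to the right, bond by bond?

Tutor: Let's begin with what the drawing shows. The left side is a benzene ring with two substituents. One is the dimethylamide group, which stands meta to C6. The other sits on C6 itself, joined through C2. That second substituent is a ring of five atoms. Go round it and you meet C2, N9, O7, C4 and O5, and O5 is bonded back to C2. C4 also carries a carbonyl oxygen outside the ring, and its ring neighbours are the two oxygens O7 and O5. N9 has C2 on one side and O7 on the other.

The step drawn here, read from left to right, is a loss of carbon dioxide from a dioxazolone to an isocyanate (the Lossen type).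

Now compare the two sides. On the right, N9 is bonded to C6 and to C2, and C2 is bonded to O5: that chain is the isocyanate. O7 and C4 make up the carbon dioxide. The dimethylamide group stands unchanged on both sides. So C6-N9 forms, while C6-C2, N9-O7 and C4-O5 break: one new bond against three lost. C2-O5 rises to a double bond, and O7-C4 rises to a double bond as well.

The drawing leaves open how high the barrier is, where the transition state lies, and whether these bonds move as a group or one by one. For those answers we turn to the calculation. One convention comes along with it: unless something else is named, an energy here is an electronic energy at B3LYP-D3(BJ)/def2-SVP in the gas phase, and a barrier is counted from the minimum at the reactant end of the path. Likewise, the bond orders are of Wiberg's kind, in the IAO basis.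

How high is the barrier? In the calculation the climb comes to a barrier of 42.1 kcal/mol in electronic energy above the minimum at the reactant end of the path at B3LYP-D3(BJ)/def2-SVP in the gas phase. Beside it stands a barrier of 44.9 kcal/mol in electronic energy above the minimum at the reactant end of the path at ωB97M-V/def2-TZVP//B3LYP-D3(BJ)/def2-SVP in the gas phase.

Where does the transition state lie? The transition state lies at 36% of the stretch of the path in which the bonds change.

How much of the bonding change has happened there? The four forming and breaking bonds have made 45% of their change in bond order at the transition state, on average: by that measure (under 40% early, over 60% late) it is central; where it lies on the way, in per cent of the stretch, is another measure.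

Which bonds have come further at that transition state? At the transition state, C6-N9 is less advanced than N9-O7, and at the transition state, C6-C2 is less advanced than C4-O5.

Do the bonds change together or one after the other? Along the path C6-N9 lags behind N9-O7, and along the path C6-C2 lags behind N9-O7. Along the path C4-O5 changes before C6-N9, and along the path C6-C2 lags behind C4-O5. Along the path the bonds change in one stage.

Let's walk on along the path. Look at the bonds on N9 and at C4-O5: at 50% of the stretch of the path in which the bonds change the electronic energy at B3LYP-D3(BJ)/def2-SVP in the gas phase is 36.3 kcal/mol above the minimum at the reactant end of the path, with C6-N9 at 1.96 Å (bond order 0.38), C6-C2 at 1.58 Å (0.70), N9-O7 at 2.18 Å (0.10), C4-O5 at 2.31 Å (0.08). Now turn to C6, with C6-N9 and C6-C2: at 98% of that stretch the energy is -14.8 kcal/mol, with C6-N9 at 1.45 Å (bond order 0.92), C6-C2 at 2.03 Å (0.09), N9-O7 at 2.72 Å (0.00), C4-O5 at 2.58 Å (0.01). The point at 98% of that stretch is not the path's end: its energy stands 30.8 kcal/mol above the minimum at the product end of the path. The calculation gives a reaction energy of -45.6 kcal/mol in electronic energy between the minima at the two ends of the path at B3LYP-D3(BJ)/def2-SVP in the gas phase.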